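Let us stand at the reactant end of the path and take the board from the left: `Cc1ccc([N+:9]([BH-:8](C)C)=[CH2:7])cc1>>Cc1ccc([N:9]([B:8](C)C)[CH3:7])cc1`. We read the left side atom by atom. N9 carries the formal plus charge and has three partners: the aromatic ring, the methylene end C7 through a double bond, and B8. B8 carries the formal minus charge and has four partners: N9, two methyl groups and H8. C7 has two hydrogens, and H8 stands on the boron, one atom away from N9 on the other side. The six-membered aromatic ring has a methyl group opposite N9, and ring and methyl group are drawn alike on both sides.

Now the right side. C7 has three hydrogens, the former H8 among them, and so it is a methyl group on N9. B8 has three partners: its two methyl groups and N9. N9 and B8 carry formal charges on the left and none on the right, and the molecule is neutral on both sides. H8 has to travel between two atoms that are both joined to N9, so one atom moves from one neighbour of N9 to the other. H8-C7 forms, B8-H8 breaks, and C7-N9 drops to a single bond.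

As drawn, from left to right, this step is a hydride shift from boron to carbon in the Lewis adduct of a borane and an imine. The step starts from the Lewis adduct of the borane and the imine, and the B-N bond stays; the saddle point and the path are computed here for that adduct alone, in the gas phase.

The drawing takes us this far, and the rest has to come from the calculation. We agree on our terms at the board: the level is B3LYP-D3(BJ)/def2-SVP in the gas phase, the energies are given in electronic energy and a barrier is counted from the minimum at the reactant end of the path, unless something else is named. For the bonds, the charges are IAO charges and the bond orders are of Wiberg's kind, in the IAO basis.

The two bonds to watch are H8-C7 and B8-H8, with H8 between C7 and B8.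

3% into the stretch of the path in which the bonds change, the electronic energy at B3LYP-D3(BJ)/def2-SVP in the gas phase stands at 22.9 kcal/mol above the minimum at the reactant end of the path; H8-C7 is 2.13 Å long (bond order 0.04), B8-H8 is 1.24 Å long (0.87).

Where does the transition state lie? The transition state lies at 21% of the stretch of the path in which the bonds change. How high is that saddle point? The calculation finds a barrier of 24.1 kcal/mol at B3LYP-D3(BJ)/def2-SVP in the gas phase, in electronic energy, above the minimum at the reactant end of the path. Beside it stands a barrier of 24.9 kcal/mol at ωB97M-V/def2-TZVP//B3LYP-D3(BJ)/def2-SVP in the gas phase, in electronic energy, above the minimum at the reactant end of the path.

How far have the bond changes come at the transition state? Judged by how far the bond changes have come at the transition state, 14% on average (under 40% early, over 60% late), the transition state is early; the per cent of the stretch says where it lies on the way, which is another measure. As for the overall shape, the path runs in one stage.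

We go on along the path and return to H8, with B8 on one side and C7 on the other. H8-C7 and B8-H8 are again the bonds to read.

94% into the stretch of the path in which the bonds change, the electronic energy at B3LYP-D3(BJ)/def2-SVP in the gas phase stands at 9.5 kcal/mol below the minimum at the reactant end of the path; H8-C7 is 1.12 Å long (bond order 0.87), B8-H8 is 1.92 Å long (0.06). At 94% of that stretch the path is not yet at its end: the energy there lies 28.7 kcal/mol above the minimum at the product end of the path. The step as a whole has a reaction energy of -38.2 kcal/mol at B3LYP-D3(BJ)/def2-SVP in the gas phase, in electronic energy, between the minima at the two ends of the path.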